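`c1(c(C(=O)N(C[CH:5]=[CH2:9])c2nc(c(c[c:4]2)-c2ncccc2)C(F)(F)F)cn(c2ccncc12)C)=O`

How long is C9-C4 at the transition state of the step `c1(c(C(=O)N(C[CH:5]=[CH2:9])c2nc(c(c[c:4]2)-c2ncccc2)C(F)(F)F)cn(c2ccncc12)C)=O>>n1(C)cc(c(c2cnccc12)=O)C(N1C[CH:5][CH2:9][c:4]2c1nc(C(F)(F)F)c(c2)-c1ccccn1)=O`, and how high is its barrier?

C4 is the radical carbon of a pyridine ring that carries a trifluoromethyl group and a pyridyl group. Its ring neighbour bears the amide nitrogen. That nitrogen carries a carbonyl group and the allyl group, and a methylene group links it to C5. C9 is the methylene end of the double bond. C9-C4 forms, and C9-C5 drops to a single bond. In the product C5 carries the unpaired electron. As drawn, the step is a six-membered ring closure by an aryl radical onto an allyl group.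

The forecaster reasoned that the aryl radical should be highly reactive and the addition strongly exothermic. It expected a transition state with a long forming bond. It argued that forming the bond would be intrinsically easy and that the tether would supply the main part of the barrier. It reasoned that bringing C9 to C4 through the short link would add to that cost. It thought that the constrained amide nitrogen would add further. It thought that a reactant with the allyl group near the radical centre would limit that penalty. It guessed that the ring constraint might shorten the forming bond slightly.

The double bond of the allyl group shows C9-C5 at 1.32 Å at the reactant end of the path. The forming bond comes out with C9-C4 of length 2.30 Å at the transition state, and the allyl bond beside it with C9-C5 at 1.35 Å in the transition structure. The forecast of 2.32 Å for C9-C4 was 0.02 Å too long. The new ring shows C9-C4 of length 1.50 Å at the path's end, and the bond beside it C9-C5 at 1.49 Å at the product end.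

Now the energies: counting starts at the starting minimum, in gas-phase electronic energy. A neural network potential named OrbMol v2 yielded both energies and geometries. This step has a 4.5 kcal/mol barrier. The blind forecast of 8.0 kcal/mol for the barrier proved 3.5 kcal/mol too high. Its energy balance is a -39.6 kcal/mol reaction energy, between the two end minima. The barrier comes from a single starting conformer. The potential mimics ωB97M-V/def2-TZVPD.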